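The forecaster thought first of a four-membered ring that would fall apart into two unsaturated fragments. The ring is that of `CN1C[C@@H](C(F)(F)F)C1=O`, and the products as drawn are `CN=C=O` and `C=CC(F)(F)F`. With labels on the reacting atoms the change is `C[N:9]1[CH2:5][C@@H:1](C(F)(F)F)[C:7]1=O>>C[N:9]=[C:7]=O.FC(F)(F)[CH:1]=[CH2:5]`. In the ring, C1 bears the trifluoromethyl group and is joined to the carbonyl carbon C7. C5 is the methylene carbon and is joined to the nitrogen N9, which carries a methyl group. C1-C7 breaks and C5-N9 breaks. C1-C5 rises to a double bond in the alkene, and N9-C7 rises to a double bond in the other fragment.

How would the two breaking bonds look at the saddle point? The forecaster reasoned that an even, suprafacial opening of such a ring should be formally forbidden, so that one bond would be stretched beyond the other. It reasoned that a break at C1-C7 would leave positive or radical character on C1, where the trifluoromethyl group was thought to offer no help. The forecaster argued that a break at C5-N9 would put electron density on nitrogen and positive character on C5, and that the carbonyl group could take up that density. The forecaster therefore expected C5-N9 to be the more stretched bond and C1-C7 to be only moderately elongated.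

How high would the climb be? The forecaster judged that ring opening would give some energy back, but it thought that two sigma bonds would have to be paid for and that the products would lie high. The barrier was expected to be of the kind usual for thermal openings of saturated four-membered rings.

Where on the path would the saddle point sit? The forecaster pictured both bonds broken part way and the new double bonds unfinished, and it concluded that the geometry would stand midway between ring and fragments.

Now the optimised structures, beginning with the bond between the substituted carbon and the carbonyl carbon. The ring starts with C1-C7 measuring 1.56 Å at the reactant end of the path, and the saddle point has C1-C7 measuring 2.07 Å at the transition state. The forecast of 1.92 Å for C1-C7 was 0.15 Å too short, which counts as a hit.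

The bond from the methylene carbon to nitrogen comes next. Its starting geometry has C5-N9 measuring 1.46 Å at the reactant end of the path, and at the top of the path the structure shows C5-N9 measuring 2.10 Å at the transition state. On this distance, the forecast of 2.12 Å for C5-N9 was 0.02 Å too long, which counts as a hit.

What moves at the saddle point? The vibrational analysis finds a single imaginary frequency of 704i cm-1. Within that motion, C1-C7 makes up 75% of the stretching of the two breaking bonds in the imaginary mode, and C5-N9 makes up 25% of the stretching of the two breaking bonds in the imaginary mode.

What is the course of the path as a whole? According to the calculation, the path has a single stage.

What does the climb cost? For everything that follows, energies are given in electronic energy at ωB97M-V/def2-TZVP//B3LYP-D3(BJ)/def2-SVP in the gas phase, unless something else is named, and a barrier is counted from the minimum at the reactant end of the path. The products end of the path gives a reaction energy in electronic energy between the minima at the two ends of the path at ωB97M-V/def2-TZVP//B3LYP-D3(BJ)/def2-SVP in the gas phase that comes to 14.5 kcal/mol. The saddle point stands at a 60.6 kcal/mol barrier in electronic energy above the minimum at the reactant end of the path at ωB97M-V/def2-TZVP//B3LYP-D3(BJ)/def2-SVP in the gas phase. The blind forecast of 55.0 kcal/mol for the barrier in electronic energy above the minimum at the reactant end of the path at ωB97M-V/def2-TZVP//B3LYP-D3(BJ)/def2-SVP in the gas phase was 5.6 kcal/mol too low.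

How far has the bonding changed at that point? Throughout, the charges are IAO charges and the bond orders are of Wiberg's kind, in the IAO basis, at B3LYP-D3(BJ)/def2-SVP. Between the two breaking bonds, the bond order of C1-C7 at the transition state, 0.32, and that of C5-N9, 0.31, are about the same. The bonds that stay in the fragments show a C1-C5 bond order of 1.38 at the transition state and an N9-C7 bond order of 1.57. Counted as progress, C1-C7 has covered 64% of the way to its product bond order, and C5-N9 has covered 68% of the way to its product bond order. In the calculation, on average the two breaking bonds stand at 66% of their change in bond order. As to the place of the saddle point on the path, the blind forecast that the transition state would be central does not hold: the transition state is late.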